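`Fc1ccc([C@H:2]([O:5][CH:8]=[CH2:7])[CH:6]=[CH2:3])cc1`

A ring of six atoms, running C3, C6, C2, O5, C8, C7 and back to C3, holds every bond that changes in this step, and at the transition state this ring has the chair shape. All six atoms belong to a single molecule, `Fc1ccc([C@H:2]([O:5][CH:8]=[CH2:7])[CH:6]=[CH2:3])cc1`. It is an ether, and its oxygen O5 links two carbon fragments. On one side of O5 stands a vinyl group: C8 carries one hydrogen and is doubly bonded to the methylene end C7. On the other side stands C2, a stereogenic carbon that bears one hydrogen, a para-fluorophenyl ring and a second vinyl group. The inner carbon of that second vinyl group is C6, which carries one hydrogen and is doubly bonded to the methylene end C3. The aryl ring is therefore attached directly to one of the six reacting atoms, while its fluorine stands on the ring carbon opposite C2, outside the six-membered array.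

In this step, the new bond C7-C3 forms between the two methylene ends, and O5-C2 breaks. C8-O5 rises to a double bond, as does C2-C6. C7-C8 and C6-C3 each drop to a single bond.

The product is `Fc1ccc(/[CH:2]=[CH:6]/[CH2:3][CH2:7][CH:8]=[O:5])cc1`, an open-chain aldehyde. Its unbranched carbon chain runs C8, C7, C3, C6, C2. O5 is now the carbonyl oxygen on C8, which keeps its hydrogen and forms the aldehyde group. C7 and C3 are two adjacent methylene groups in the middle of the chain. C6 and C2 form the alkene, drawn trans, with one hydrogen on each. The para-fluorophenyl ring remains on C2, which is no longer stereogenic, and the fluorine keeps its place on the ring.

For this reaction's class there is a card, counted over 43 reactions that we computed ourselves; as drawn, each is a Claisen-type [3,3]-sigmatropic rearrangement of an allyl vinyl or allyl aryl ether, sulfide or amine, and each has a path that joins its two ends; all of them are computed here along the path that passes through a chair-shaped saddle point and forms the new stereogenic double bond in the (E) form, and start from a 4-substituted allyl vinyl ether. At ωB97M-V/def2-TZVP//B3LYP-D3(BJ)/def2-SVP in the gas phase, all energies are electronic; a barrier counts from the minimum at the reactant end of the path. From 27.7 kcal/mol to 30.9 kcal/mol run the middle eight tenths of the card's barriers; the median of all is 29.3 kcal/mol. With each member left out in turn, the median of the others misses its barrier by 1.2 kcal/mol on the mean and comes within two kcal/mol for 86% of them. For this reaction the estimate, the median of the other members, is 29.3 kcal/mol. The calculation gives a barrier of 29.1 kcal/mol. That lies inside the span of the card's middle eight tenths. The estimate is 0.2 kcal/mol too high; this miss is smaller than the card's mean error, 1.2 kcal/mol. At the saddle point, for C7-C3 the card's middle eight tenths run from 2.38 Å to 2.52 Å, the card's estimate is 2.48 Å, the calculated length 2.53 Å; for O5-C2 the card's middle eight tenths run from 1.92 Å to 1.97 Å, the card's estimate is 1.95 Å, the calculated length 1.96 Å. The saddle point is central, judged by how far the bond changes have come.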